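`C1CC1[N+:7](=[CH2:3])[O-:6].COC(OC)[C:9]#[CH:5]`

We start at the ring of five reacting atoms, C3, N7, O6, C5 and C9, and we write the whole step on the board where all of us can read it: `C1CC1[N+:7](=[CH2:3])[O-:6].COC(OC)[C:9]#[CH:5]>>COC(OC)[C:9]1=[CH:5][O:6][N:7](C2CC2)[CH2:3]1`.

The step drawn here, read from left to right, is a 1,3-dipolar cycloaddition of a nitrone to an alkyne.

Reading the drawing, C3 and O6 are the two ends of the nitrone, with N7 between them, and C9 and C5 are the two ends of the alkyne. C3-C9 forms and O6-C5 forms, so a new ring closes with N7 inside it. C3-N7 drops to a single bond in the same step. C9-C5 is drawn triple on the left and double on the right. The formal plus on N7 and the formal minus on O6 are gone from the drawn product. The cyclopropyl group stays on N7, and the carbon with the two methoxy groups stays on C9.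

How high is the climb to the saddle point of this step? When one of us quotes a single number for it, what has that number counted? How far does the number move with the kind of energy, and how far with the level?

Before any energy goes on the board, we fix our terms: what follows is electronic energy at ωB97M-V/def2-TZVP on geometries from B3LYP-D3(BJ)/def2-SVP in the gas phase, with each barrier counted from the separated molecules, wherever nothing else is named. In the calculation, this saddle point has a barrier that comes to 13.0 kcal/mol above the separated molecules, in electronic energy at ωB97M-V/def2-TZVP//B3LYP-D3(BJ)/def2-SVP in the gas phase.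

Now we walk through the kinds of energy, keeping the same saddle point. Our first stop on the board is a barrier that comes to 14.2 kcal/mol above the separated molecules, in electronic energy with zero-point energy at ωB97M-V/def2-TZVP//B3LYP-D3(BJ)/def2-SVP in the gas phase.

The enthalpy of activation is the heat content of the saddle point minus that of the separated molecules, with zero-point energy, thermal energy and the pressure-volume term included.

The next entry is a barrier that comes to 13.8 kcal/mol above the separated molecules, in enthalpy at ωB97M-V/def2-TZVP//B3LYP-D3(BJ)/def2-SVP in the gas phase. Then comes a barrier that comes to 26.7 kcal/mol above the separated molecules, in free energy (harmonic, 1 atm) at ωB97M-V/def2-TZVP//B3LYP-D3(BJ)/def2-SVP in the gas phase. Seen from the level of the geometries, going from electronic energy to free energy (harmonic, 1 atm) at B3LYP-D3(BJ)/def2-SVP in the gas phase raises the barrier, counted from the separated molecules, by 13.7 kcal/mol.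

We now change the treatment of the low modes and write down a barrier that comes to 27.7 kcal/mol above the separated molecules, in free energy (low modes after Grimme, 1 atm) at ωB97M-V/def2-TZVP//B3LYP-D3(BJ)/def2-SVP in the gas phase. The standard state is the last thing we vary along this line, and it brings two entries: a barrier that comes to 24.8 kcal/mol above the separated molecules, in free energy (harmonic, 1 M) at ωB97M-V/def2-TZVP//B3LYP-D3(BJ)/def2-SVP in the gas phase and a barrier that comes to 25.9 kcal/mol above the separated molecules, in free energy (low modes after Grimme, 1 M) at ωB97M-V/def2-TZVP//B3LYP-D3(BJ)/def2-SVP in the gas phase.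

Now we hold the geometries still and change only the level of the single-point energies. On the geometries optimised at B3LYP-D3(BJ)/def2-SVP, the saddle point's and those of the minima on both sides, the barrier in electronic energy above the separated molecules in the gas phase comes to 7.6 kcal/mol at B3LYP-D3(BJ)/def2-SVP, 12.7 kcal/mol at M06-2X/6-311+G(d,p), 14.4 kcal/mol at M06-2X/def2-TZVP, 6.4 kcal/mol at PBE0-D3(BJ)/def2-SVP and 13.0 kcal/mol at ωB97M-V/def2-TZVP. We set each of the others against the level of the geometries, one line at a time. For the first line, in electronic energy in the gas phase, the change from B3LYP-D3(BJ)/def2-SVP to M06-2X/6-311+G(d,p)//B3LYP-D3(BJ)/def2-SVP raises the barrier, counted from the separated molecules, by 5.1 kcal/mol. For the second line, in electronic energy in the gas phase, the change from B3LYP-D3(BJ)/def2-SVP to M06-2X/def2-TZVP//B3LYP-D3(BJ)/def2-SVP raises the barrier, counted from the separated molecules, by 6.8 kcal/mol. For the third line, in electronic energy in the gas phase, the change from B3LYP-D3(BJ)/def2-SVP to PBE0-D3(BJ)/def2-SVP//B3LYP-D3(BJ)/def2-SVP lowers the barrier, counted from the separated molecules, by 1.2 kcal/mol.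

Where does the step lead?

The step has a reaction energy of -45.5 kcal/mol between the minima at the two ends of the path, in electronic energy at ωB97M-V/def2-TZVP//B3LYP-D3(BJ)/def2-SVP in the gas phase. The calculation also holds a reaction energy of -44.1 kcal/mol between the minima at the two ends of the path, in electronic energy at B3LYP-D3(BJ)/def2-SVP in the gas phase.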